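What barrier does the step `C[C:5](=O)[C:4](=O)[C:8](C(=O)O)=[CH2:9]>>C[C:5](=O)[CH2:9][C:8](C(=O)O)=[C:4]=O` have, and what margin does a further step of its class call for? At the saddle point the reacting atoms C4, C5, C9 and C8 form a ring of four atoms, and all the bonds that change lie in that ring. In this step, as in every member of its class, a carbon-carbon bond forms, a carbon-carbon bond breaks, a carbon-carbon single bond becomes a double bond and a carbon-carbon double bond becomes a single bond; the members are steps that start from one molecule, all from two public data sets and recomputed here. The sorting looks at the changing bonds and at which of them share an atom, at nothing beyond in the molecule; the members hold up to 10 non-hydrogen atoms.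

The reactant is an open chain with no ring in it. Its backbone is the sequence methyl carbon, C5, C4, C8, C9. C5 and C4 are neighbouring ketone carbons: each carries a doubly bonded oxygen, C5 also bears the methyl group, and C4 is the link to C8. C8 is an alkene carbon that bears a carboxylic acid group and is doubly bonded to C9, a methylene end with two hydrogens. C5 and C9 share no bond in the reactant, and C4 and C8 stand between them.

In the step, C5-C9 forms between the carbonyl carbon C5 and the methylene end C9. C4-C5, the bond between the two carbonyl carbons, breaks. C4-C8 rises to a double bond, and C8-C9 drops to a single bond. New in the product is a ketene unit: C4 now bears its oxygen and a double bond to C8, and has no other substituent. C8 bears the carboxylic acid group and a single bond to C9, which is now a methylene bridge between C8 and the ketone carbon C5.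

Measured from the minimum at the reactant end of the path, the two barriers share one level, B3LYP-D3(BJ)/def2-SVP, which also gave geometries and harmonic frequencies; the gas counts as ideal, 1 atm, 298.15 K; in this class one molecule passes through the saddle point. Three terms lead from the electronic barrier to the free energy of activation: zero-point energy, thermal enthalpy, and minus the temperature times the entropy, each as a change. This step's barrier is 66.0 kcal/mol in electronic energy and 63.6 kcal/mol in free energy: a correction of -2.4 kcal/mol. A lone molecule gives up neither its translation nor much of its rotation on the way up, so the entropy term stays small: -0.2 kcal/mol. Over 812 counted steps of the class: a median correction of -2.1 kcal/mol, -3.8 kcal/mol to -0.1 kcal/mol for four in five; this step's correction lies inside that range. To estimate a further step of this class, take 2.1 kcal/mol off its electronic barrier and expect to be within 2.0 kcal/mol, as for at least four in five counted steps. For this step the median correction gives 63.9 kcal/mol, the computed barrier 63.6 kcal/mol: a gap of 0.3 kcal/mol, inside the margin.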